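I start with what the forecaster could see. It had the drawn structures, the list of bonds that change, the level of theory and the medium. It had no number from the calculation. I put myself in the same seat and look at the reactant, `C[C@H:8]1[NH:2]N[C:4](=O)[CH2:7]1`.

It is a five-membered ring. C8 carries the methyl group and is bonded to N2 and to C7. C7 is a methylene group bonded to the carbonyl carbon C4. The other nitrogen links C4 and N2. The products are `C[CH:8]=[CH2:7]` and `O=[C:4]1N[NH:2]1`. I read off the changes one at a time. C7-C4 breaks. C8-N2 breaks. N2-C4 forms, and that closes a three-membered ring out of C4 and the two nitrogens. C8-C7 rises to a double bond in propene. The reacting atoms N2, C4, C7 and C8 form a ring of four atoms at the transition state.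

Now the forecast. The forecaster reasoned that a comfortable five-membered ring was being traded for a tiny ring with acute angles at its carbonyl carbon. It expected the new double bond of propene to give back too little to pay for that. The forecaster concluded that the barrier should stand above those of ordinary pericyclic fragmentations. It expected the transition state to be late, with the breaking bonds long and the new nitrogen-carbon bond already partly made. The forecaster thought the methyl group would help the alkene character at C8, so that C8-N2 should be somewhat more advanced in breaking. It still expected C7-C4 to be the longer of the two, since that carbon would give up its partner to the ring closure.

I commit to that and move to the geometry. I take C8-N2 as my opening question. The optimised reactant has a C8-N2 distance of 1.49 Å at the reactant end of the path. At the saddle point I find a C8-N2 distance of 2.16 Å at the transition state. On this bond, the forecast of 2.15 Å for C8-N2 came out 0.01 Å too short, which counts as a hit.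

Next, the bond to the carbonyl carbon. I note a C7-C4 distance of 1.53 Å at the reactant end of the path and then a C7-C4 distance of 1.87 Å at the transition state. The forecast of 2.25 Å for C7-C4 came out 0.38 Å too long.

The closing bond completes the geometry. The computed structure shows an N2-C4 distance of 1.55 Å, against an N2-C4 distance of 1.39 Å at the product end of the path.

How far has each bond come? I need a convention for that: bond orders are Wiberg bond orders in the IAO basis and charges are IAO charges, at B3LYP-D3(BJ)/def2-SVP. With it in hand, C8-N2 has made 74% of its change in bond order at the transition state, and N2-C4 has made 70% of its change in bond order. For the carbon-carbon cleavage, C7-C4 has made 47% of its change in bond order. Over the set, the three forming and breaking bonds have made 64% of their change in bond order on average. Where the saddle point sits on the path is now the question: the blind forecast that the transition state would be late holds: the saddle point is late.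

I check the motion at the top. The saddle point has a single imaginary frequency of 608i cm-1. Within that mode, C7-C4 makes up 60% of the stretching of the three forming and breaking bonds in the imaginary mode.

Only the energies are left. One convention before them: unless something else is named, an energy here is an electronic energy at ωB97M-V/def2-TZVP on geometries from B3LYP-D3(BJ)/def2-SVP in the gas phase, and a barrier is counted from the minimum at the reactant end of the path. The two ends of the path are separated by a 53.5 kcal/mol reaction energy in electronic energy between the minima at the two ends of the path at ωB97M-V/def2-TZVP//B3LYP-D3(BJ)/def2-SVP in the gas phase. The climb to the saddle point is a barrier in electronic energy above the minimum at the reactant end of the path at ωB97M-V/def2-TZVP//B3LYP-D3(BJ)/def2-SVP in the gas phase that comes to 95.3 kcal/mol. As to the height, the blind forecast of 70.0 kcal/mol for the barrier in electronic energy above the minimum at the reactant end of the path at ωB97M-V/def2-TZVP//B3LYP-D3(BJ)/def2-SVP in the gas phase came out 25.3 kcal/mol too low.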